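Which bonds change in `CCC(=O)C[C@@:2]1([O:4]C)[N:5]=[N:7]1>>CCC(=O)C[C:2][O:4]C.[N:5]#[N:7]`, and what barrier does this step carry? The step drawn here, read from left to right, is a loss of dinitrogen from a diazirine to a carbene.

Two bonds have to break, C2-N5 and C2-N7, and no new bond between two atoms has to be made. Both belong to the ring of the reactant `CCC(=O)C[C:2]1([O:4]C)[N:5]=[N:7]1`, a ring of three atoms: C2, N5 and N7. N5 and N7 are joined to each other in that ring by a bond drawn double, and each has C2 as its one other neighbour. Neither nitrogen carries a further group. C2 is the sole carbon of the ring, and as drawn it has four neighbours: N5, N7, O4 and a methylene carbon. O4 is the oxygen of a methoxy group, and its second neighbour is a methyl carbon. The methylene carbon on C2 stands next to a ketone carbonyl, and the other side of that carbonyl carries an ethyl group. Counted along the chain from C2, the carbons are the methylene carbon, the carbonyl carbon and then the two carbons of the ethyl group. The carbonyl oxygen is a separate atom from O4, which is the oxygen on C2.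

The step has one reactant and two products, and no formal charge is drawn on any atom of them. The ring ends with the breaking of C2-N5 and C2-N7. N5 and N7 then make up `N#N`, where the bond between them is drawn triple. What is new in `CCC(=O)C[C:2][O:4]C` is C2 as the carbene carbon: it bears two neighbours, O4 and the methylene carbon.

In this class one molecule passes through the saddle point; level, geometries and harmonic frequencies: B3LYP-D3(BJ)/def2-SVP; an ideal gas, 298.15 K, 1 atm; barriers count from the reactant at its lowest located minimum. A Gibbs free energy of activation adds to the electronic barrier the changes in zero-point energy, thermal enthalpy and, times minus the temperature, entropy. This reaction's barrier: 27.1 kcal/mol in electronic energy, 25.8 kcal/mol in free energy; the correction is -1.3 kcal/mol. In the 53 reactions counted for this class the median correction is -2.1 kcal/mol, four in five from -2.8 kcal/mol to -1.3 kcal/mol; here it lies at the upper end of that range. Taking 2.1 kcal/mol off the electronic barrier of each of these reactions gave the one in free energy to within 0.8 kcal/mol in at least four cases in five: the margin to keep. For this reaction the median correction gives 25.0 kcal/mol, the computed barrier 25.8 kcal/mol: a gap of 0.8 kcal/mol, inside the margin.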